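Look at the bonds you have to make and break in `C[Si](C)(C)[CH2:7][C:9](=O)[N:4]=[N+:2]=[N-:5]>>C[Si](C)(C)[CH2:7][N:4]=[C:9]=O.[N:2]#[N:5]`: C7-N4 forms, while C7-C9 and N4-N2 break. As drawn, from left to right, this step is a Curtius rearrangement.

What do you have on the left? One molecule, `C[Si](C)(C)[CH2:7][C:9](=O)[N:4]=[N+:2]=[N-:5]`, an acyl azide. Its chain reads from a trimethylsilyl group through the methylene carbon C7 to the carbonyl carbon C9, and from C9 through N4 and N2 to N5. Formal charges are drawn on two atoms of the azide: plus on N2, minus on N5.

And on the right? Two molecules. One is the isocyanate `C[Si](C)(C)[CH2:7][N:4]=[C:9]=O`, in which N4 is bonded to C7 and to C9. The other is dinitrogen, `[N:2]#[N:5]`, made of N2 and N5, and neither product carries a formal charge.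

What sits at the reacting atoms? C7 carries two hydrogens and the silicon of the trimethylsilyl group. C9 carries an oxygen through a double bond. You can see that C9-N4 rises to a double bond. You can also see that N2-N5, drawn double in the azide, is drawn triple in dinitrogen.

One set of geometries, optimised at B3LYP-D3(BJ)/def2-SVP, serves both levels; reaction energies are differences between the separate, relaxed molecules of the two sides; all energies are electronic energies in the gas phase. This step's reaction energy is -38.2 kcal/mol at B3LYP-D3(BJ)/def2-SVP and -46.6 kcal/mol at ωB97M-V/def2-TZVP; the shift is -8.4 kcal/mol. Among the 224 steps counted for this class, the median shift is -9.1 kcal/mol and eight of ten fall between -9.6 kcal/mol and -8.6 kcal/mol; this step, one of those counted, lies over that span. Given a further step of the class, its reaction energy at B3LYP-D3(BJ)/def2-SVP less 9.1 kcal/mol stands for the one at ωB97M-V/def2-TZVP, with a margin of 0.5 kcal/mol, that span's farthest reach from its median; the margin tells how well the one level can stand in for the other in this class, not how accurate either is. Applied to this step, the rule turns -38.2 kcal/mol into -47.3 kcal/mol (less 9.1 kcal/mol), where ωB97M-V/def2-TZVP gives -46.6 kcal/mol; 0.7 kcal/mol apart, outside the margin.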